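`CC(C)c1cccc(-[c:2]2[n:4][s:8][c:6](=O)[o:9]2)c1`

A: The bonds in play are C2-O9 and S8-C6, as drawn in `CC(C)c1cccc(-[c:2]2[n:4][s:8][c:6](=O)[o:9]2)c1>>CC(C)c1cccc([C:2]#[N+:4][S-:8])c1.O=[C:6]=[O:9]`. Both break, and no pair of atoms that were apart ends up bonded.

B: Which atoms leave the ring?

A: The ring of the reactant has five atoms. C6 and O9 depart with the oxygen on C6 as `O=C=O`, while C2, N4 and S8 stay on the isopropylphenyl group as `CC(C)c1cccc(C#[N+][S-])c1`.

B: What does the drawn product carry?

A: C2 and N4 are joined by a triple bond, with a formal plus on N4 and a formal minus on S8. C6 and O9 are doubly bonded in the carbon dioxide.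

A: The step drawn here, read from left to right, is a loss of carbon dioxide from a 1,3,4-oxathiazol-2-one to a nitrile sulfide.

B: How high is the saddle point of that step? And is the barrier one number, or does it move with the starting point of the count, with the level, with the medium?

A: Take the convention for a start: the level is ωB97M-V/def2-TZVP//B3LYP-D3(BJ)/def2-SVP in the gas phase and the energies are given in electronic energy, unless something else is named; a barrier is counted from the reactant at its lowest located minimum. The step faces a 40.8 kcal/mol barrier in electronic energy above the reactant at its lowest located minimum at ωB97M-V/def2-TZVP//B3LYP-D3(BJ)/def2-SVP in the gas phase.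

B: There is one reactant molecule here and no partner. What other start is there for the count?

A: The path itself has a minimum at its reactant end, and the step shows a 40.8 kcal/mol barrier in electronic energy above the minimum at the reactant end of the path at ωB97M-V/def2-TZVP//B3LYP-D3(BJ)/def2-SVP in the gas phase.

B: Now the same geometries with other levels.

A: On the geometries optimised at B3LYP-D3(BJ)/def2-SVP, the saddle point's and those of the minima on both sides, the barrier in electronic energy above the reactant at its lowest located minimum in the gas phase comes to 33.4 kcal/mol at B3LYP-D3(BJ)/def2-SVP, 32.7 kcal/mol at B3LYP-D3(BJ)/def2-TZVP, 39.4 kcal/mol at PBE0-D3(BJ)/def2-SVP, 37.5 kcal/mol at ωB97X-D/6-311+G(d,p) and 40.8 kcal/mol at ωB97M-V/def2-TZVP.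

B: Set each against the geometry's own level. Begin with the one that keeps the functional.

A: Set against B3LYP-D3(BJ)/def2-SVP, B3LYP-D3(BJ)/def2-TZVP//B3LYP-D3(BJ)/def2-SVP moves the barrier, counted from the reactant at its lowest located minimum, by 0.7 kcal/mol, which counts as about the same, both in electronic energy in the gas phase.

B: And the two remaining ones?

A: Set against B3LYP-D3(BJ)/def2-SVP, PBE0-D3(BJ)/def2-SVP//B3LYP-D3(BJ)/def2-SVP raises the barrier, counted from the reactant at its lowest located minimum, by 6.1 kcal/mol, both in electronic energy in the gas phase. Then the other one: set against B3LYP-D3(BJ)/def2-SVP, ωB97X-D/6-311+G(d,p)//B3LYP-D3(BJ)/def2-SVP raises the barrier, counted from the reactant at its lowest located minimum, by 4.1 kcal/mol, both in electronic energy in the gas phase.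

B: What about the medium?

A: Start with the first solvent: going from the gas phase to a conductor-like polarizable continuum model of acetonitrile at B3LYP-D3(BJ)/def2-SVP, in electronic energy, lowers the barrier, counted from the reactant at its lowest located minimum, by 1.2 kcal/mol. With a second model of it, going from the gas phase to the SMD (solvation model based on density) continuum model of acetonitrile at B3LYP-D3(BJ)/def2-SVP, in electronic energy, lowers the barrier, counted from the reactant at its lowest located minimum, by 1.5 kcal/mol.

B: And the other solvent?

A: Going from the gas phase to a conductor-like polarizable continuum model of toluene at B3LYP-D3(BJ)/def2-SVP, in electronic energy, moves the barrier, counted from the reactant at its lowest located minimum, by 0.6 kcal/mol, which counts as about the same. Its second model runs likewise: going from the gas phase to the SMD (solvation model based on density) continuum model of toluene at B3LYP-D3(BJ)/def2-SVP, in electronic energy, moves the barrier, counted from the reactant at its lowest located minimum, by 0.9 kcal/mol, which counts as about the same.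

B: Where does the step lead?

A: The step has an 8.2 kcal/mol reaction energy in electronic energy between the minima at the two ends of the path at B3LYP-D3(BJ)/def2-SVP in the gas phase. The step shows a 17.0 kcal/mol reaction energy in electronic energy between the minima at the two ends of the path at ωB97M-V/def2-TZVP//B3LYP-D3(BJ)/def2-SVP in the gas phase.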